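Which bonds are made and broken when `CC[C@@H:7]1O[CH2:9][CH:8]=[CH:3]1>>CC[c:7]1o[cH:9][cH:8][cH:3]1.[H][H]` is read from left to right, and what stands at the reacting atoms?

The step drawn here, read from left to right, is a loss of dihydrogen from a five-membered ring (a 1,4-elimination across the ring).

One bond has to be made, H7-H9, and two have to be broken, H7-C7 and C9-H9. H7 and H9 start on separate carbons and end joined to each other in the second product, `[H][H]`.

Now look at what carries those two hydrogens. The reactant, `CC[C@H:7]1[CH:3]=[CH:8][CH2:9]O1`, is a dihydrofuran: a five-membered ring of one oxygen and four carbons, C7, C3, C8 and C9, with the oxygen joined to C7 and to C9. C7 carries H7, an ethyl group, the ring oxygen and C3, and it is the one stereocentre as drawn. C9 is a methylene carbon: it carries H9, a second hydrogen, the ring oxygen and C8. Between these two stand C3 and C8, each with one hydrogen and joined by the one carbon-carbon double bond of the ring. So H7 and H9 both stand on ring carbons bonded to the oxygen.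

Three further bonds change their order. C3-C8 drops to a single bond. C7-C3 rises to a double bond, and C8-C9 rises to a double bond as well. The two carbon-oxygen bonds of the ring and the ethyl group stay as drawn.

What is new in the product `CC[c:7]1[cH:3][cH:8][cH:9]o1`, an ethylfuran, is what C7 and C9 now bear: C7 holds the ethyl group and no hydrogen, so the stereocentre is gone, and C9 holds one hydrogen.

Counted from the reactant at its lowest located minimum; in this class one molecule passes through the saddle point; all at B3LYP-D3(BJ)/def2-SVP, geometries and harmonic frequencies too, as an ideal gas at 298.15 K and 1 atm. From electronic to Gibbs free energy a barrier adds three changes: zero-point energy, thermal enthalpy, and entropy times minus the temperature. The barrier goes from 50.1 kcal/mol in electronic energy to 45.8 kcal/mol in free energy: by -4.3 kcal/mol. 159 reactions counted for the class: a median correction of -4.1 kcal/mol, four in five between -4.8 kcal/mol and -3.7 kcal/mol; here it lies inside that range. What to try on a further reaction of the class: take off 4.1 kcal/mol, allow a margin of 0.7 kcal/mol; at least four cases in five stayed inside that. Here: 50.1 kcal/mol less 4.1 kcal/mol leaves 46.0 kcal/mol, against 45.8 kcal/mol computed: 0.2 kcal/mol apart, inside the margin.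

How often such an estimate holds was counted on some computed cases of the class; for further cases it may hold less often.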